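`CO[C@@H:6]1[C:7](=O)[CH:3]=[C:4]1O[Si](C)(C)C>>CO/[CH:6]=[C:4](/O[Si](C)(C)C)[CH:3]=[C:7]=O`

`CO[C@@H:6]1[C:7](=O)[CH:3]=[C:4]1c1ccc(Br)cc1>>CO/[CH:6]=[C:4](/c1ccc(Br)cc1)[CH:3]=[C:7]=O`

Taken from left to right as drawn, the one reaction is an electrocyclic ring opening of a cyclobutenone to a vinylketene and so is the other.

Both reactions share one reacting frame. On each left-hand side stands a four-membered ring of C6, C7, C3 and C4: C6 carries a methoxy group and a hydrogen, C7 is a ketone carbon, C3 carries a hydrogen, and C3 and C4 are joined by the ring's double bond. On each right-hand side stands an open chain with C6, C4, C3 and C7 in that sequence, ending in the ketene oxygen on C7. C7-C6 breaks, and the ring is gone with it. C4-C6 rises to a double bond, C3-C4 drops to a single bond, and C7-C3 rises to a double bond, so C7 is doubly bonded to C3 and to its oxygen. The one group that is changed stands on C4. In the trimethylsiloxy member it is attached through its oxygen; in the 4-bromophenyl member it is attached through a ring carbon, with the bromine at the opposite end of the benzene ring. C4 is thus an atom whose bonds change, and it is next to C6, one end of the broken bond. On the right-hand side the group is still on C4, now an inner carbon of the chain, with C3 between it and C7.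

The structures of reactants and products were optimised once, at B3LYP-D3(BJ)/def2-SVP, and their harmonic frequencies come from that level too; for both members the reaction energy is taken between the reactant and the product, each at its lowest located minimum, right-hand side less left-hand side; lower means further towards the negative; at 1.0 kcal/mol or less apart, two reaction energies are too close to call; the reaction energies compared come from the single level B3LYP-D3(BJ)/def2-SVP, for the gas phase; in the free energies the temperature is 298.15 K and each molecule is an ideal gas at 1 atm.

Taken in electronic energy, the reaction energy is 3.7 kcal/mol in the trimethylsiloxy member's case and -3.6 kcal/mol in the 4-bromophenyl member's; the difference comes to 7.3 kcal/mol, and the lower value belongs to the 4-bromophenyl member.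

The trimethylsiloxy member has a reaction energy of 0.6 kcal/mol in free energy, the 4-bromophenyl member one of -6.2 kcal/mol: a difference of 6.8 kcal/mol, and the 4-bromophenyl member lies lower.

On paper, the 4-bromophenyl member's reaction forwards and the trimethylsiloxy member's backwards add up to an exchange, whose energy is the 4-bromophenyl member's reaction energy less the trimethylsiloxy member's.

The step from electronic energy to free energy changes the reaction energy of the trimethylsiloxy member by -3.1 kcal/mol and that of the 4-bromophenyl member by -2.6 kcal/mol; that takes the difference from -7.3 kcal/mol to -6.8 kcal/mol: a change of 0.5 kcal/mol.

In this class, where 275 pairs of 256 reactions are counted, a pair's difference changes by a median of 0.5 kcal/mol, against 2.0 kcal/mol for a reaction energy alone, both as sizes; in eight pairs out of ten the change is 1.0 kcal/mol or less; a lower member can be named in electronic energy in 198 pairs: in free energy the same member is lower in 188, the other in none, and the call is too close in 10; this pair is part of that count.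

On a further pair from this class, carry the difference in electronic energy over unchanged; eight times out of ten the difference in free energy lies within 1.0 kcal/mol of that; in 188 of the 198 ranked pairs the lower member stays the same; one reaction energy alone shifts by 2.0 kcal/mol in the median, at least double the 0.5 kcal/mol of a difference; what is measured is the change of the kind of energy, not the error of the harmonic treatment.

In this pair the difference changes by 0.5 kcal/mol, within the rule's 1.0 kcal/mol; in electronic energy as in free energy, the lower reaction energy belongs to the 4-bromophenyl member.

How often such an estimate holds was counted on some computed cases of the class; for further cases it may hold less often.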